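`CC(C)C[C@@H:3]([C:1](C)=[O:8])[SiH3:9]`

In the reactant, C3 carries a hydrogen, an isobutyl group and the silyl group, whose silicon is Si9. Next to C3 stands C1, the carbonyl carbon, which bears a methyl group and the doubly bonded oxygen O8. The step as drawn is `CC(C)C[C@@H:3]([C:1](C)=[O:8])[SiH3:9]>>CC(C)C/[CH:3]=[C:1](\C)[O:8][SiH3:9]`. As drawn, from left to right, this step is a 1,3-shift of a silyl group from carbon to oxygen. At silicon, Si9-O8 forms and Si9-C3 breaks. In the same step, C3-C1 rises to a double bond and C1-O8 drops to a single bond. The methyl group on C1 and the isobutyl group on C3 appear unchanged on the right-hand side.

From these structures the forecaster reasoned that Si9 would bridge C3 and O8 at the same time. With no intermediate, the path should run in one stage through one transition state. The forecaster reasoned that silicon would expand its coordination readily and that its bond to oxygen would be far stronger than its bond to carbon. It expected the new bond to O8 to develop ahead of the loss of Si9-C3. The forecaster argued that the constrained cyclic geometry would cost energy even in a downhill step. It expected a five-coordinate silicon to ease that cost. A downhill but constrained step should place the transition state midway along the path.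

Now to the calculation. What follows is electronic energy at B3LYP-D3(BJ)/def2-SVP in the gas phase, with each barrier counted from the minimum at the reactant end of the path, wherever nothing else is named. By bond order is meant the Wiberg bond order in the IAO basis. The atom to look at on the way up is Si9, with its bonds to O8 and C3. At Si9, 51% into the stretch of the path in which the bonds change, the electronic energy at B3LYP-D3(BJ)/def2-SVP in the gas phase stands at 24.7 kcal/mol above the minimum at the reactant end of the path; Si9-O8 is 1.99 Å long (bond order 0.35), Si9-C3 is 2.18 Å long (0.55).

Where does the transition state lie? 58% of the stretch of the path in which the bonds change lies before the transition state. The blind forecast that the transition state would be central holds: at the transition state the two forming and breaking bonds stand, on average, at 54% of their change in bond order; under 40% counts as early and over 60% as late, so it is central; the per cent of the stretch measures something else, the place on the way. On the shape of the path, the blind forecast that the path would run in one stage holds: along the path the bonds change in one stage. As for the sequence at silicon, the forecast that Si9-O8 would change before Si9-C3 along the path stays open: the calculation does not settle it.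

How high is the climb to the transition state? The calculation reports a barrier that comes to 22.1 kcal/mol in electronic energy above the minimum at the reactant end of the path at ωB97M-V/def2-TZVP//B3LYP-D3(BJ)/def2-SVP in the gas phase. Along the path itself it has a barrier that comes to 25.8 kcal/mol in electronic energy above the minimum at the reactant end of the path at B3LYP-D3(BJ)/def2-SVP in the gas phase. The blind forecast of 32.0 kcal/mol for the barrier in electronic energy above the minimum at the reactant end of the path at B3LYP-D3(BJ)/def2-SVP in the gas phase lies 6.2 kcal/mol over the calculated value.

Back at Si9, with O8 and C3 once more in view, 98% into the stretch of the path in which the bonds change, the electronic energy at B3LYP-D3(BJ)/def2-SVP in the gas phase stands at 5.8 kcal/mol above the minimum at the reactant end of the path; Si9-O8 is 1.72 Å long (bond order 0.75), Si9-C3 is 2.67 Å long (0.05). At 98% of that stretch the path is not yet at its end: the energy there lies 17.1 kcal/mol above the minimum at the product end of the path. The step has a reaction energy of -11.3 kcal/mol in electronic energy between the minima at the two ends of the path at B3LYP-D3(BJ)/def2-SVP in the gas phase.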